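What happens to a ring-forming addition when the fluorine on the aldehyde partner gives way to an ethoxycarbonyl group?

Anyone planning this chemistry starts with the drawings. The diene is the same in both reactions, `C=C(C)C(=C)F`. In the fluoro member it meets `O=CCF`, as drawn here: `C[C:2](=[CH2:5])[C:1](F)=[CH2:7].FC[CH:4]=[O:6]>>C[C:2]1=[C:1](F)[CH2:7][O:6][C@H:4](CF)[CH2:5]1`. In the ethoxycarbonyl member it meets `CCOC(=O)CC=O`, as drawn here: `C[C:2](=[CH2:5])[C:1](F)=[CH2:7].CCOC(=O)C[CH:4]=[O:6]>>CCOC(=O)C[C@@H:4]1[CH2:5][C:2](C)=[C:1](F)[CH2:7][O:6]1`.

Reading the labels, two bonds form, C5-C4 and C7-O6. C5 and C7 are the methylene ends of the diene, C4 is the aldehyde carbon and O6 is the aldehyde oxygen. C5-C2 and C1-C7 drop to single bonds, C2-C1 rises to a double bond, and C4-O6 drops to a single bond. The product holds a six-membered ring with one oxygen in it.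

The group that changes stands on neither of the atoms that gain a bond. It sits on the carbon joined to C4, and C4 stands between that carbon and O6. This leaves three questions for a chemist. Does the barrier change with the group, and in which direction? At the transition state, how does the bond ending on C4 compare with the one ending on O6? Where does each reaction finish?

The setting, unless another is named: electronic energy, ωB97M-V/def2-TZVP//B3LYP-D3(BJ)/def2-SVP, the gas phase, with a barrier measured from the separated molecules. For the barrier, from the fluoro member to the ethoxycarbonyl member the barrier in electronic energy above the separated molecules at ωB97M-V/def2-TZVP//B3LYP-D3(BJ)/def2-SVP in the gas phase goes up by 1.7 kcal/mol, from 23.9 kcal/mol to 25.6 kcal/mol.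

Now the transition states, bond by bond. The bond orders are of Wiberg's kind, in the IAO basis and the charges are IAO charges, at B3LYP-D3(BJ)/def2-SVP. C5-C4 ends on C4, the atom next to the changed group. How does it stand against C7-O6 in each member? At the transition state of the fluoro member, C5-C4 is further along than C7-O6, and C5-C4 is further along than C7-O6 at the transition state of the ethoxycarbonyl member.

How far along the path does each saddle point sit? In the calculation, the transition state is central in both members. Next come the remaining measures of the two structures: the two members are about the same in the mean share of their change in bond order that the two forming bonds have made, the charge on C5, the charge on C7, the charge on C4, the charge on O6 and the synchronicity, all at the transition state.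

Where does each reaction finish, once the ring has closed? Here, the reaction energy in electronic energy between the separate, relaxed molecules of the two sides at ωB97M-V/def2-TZVP//B3LYP-D3(BJ)/def2-SVP in the gas phase for the ethoxycarbonyl member, -27.9 kcal/mol, is higher than that for the fluoro member, -29.1 kcal/mol.

Returning to the barrier, the barrier in electronic energy above the separated molecules at B3LYP-D3(BJ)/def2-SVP in the gas phase for the fluoro member, 16.7 kcal/mol, is lower than that for the ethoxycarbonyl member, 18.4 kcal/mol.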